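`CC[CH:7]=[N+:5]=[N-:4].c1coc(C[C:6]#[CH:8])n1`

You start with the bonds at C7, C6, N4 and C8 in `CC[CH:7]=[N+:5]=[N-:4].c1coc(C[C:6]#[CH:8])n1>>CC[C@@H:7]1[N:5]=[N:4][CH:8]=[C:6]1Cc1ncco1`. As drawn, from left to right, this step is a 1,3-dipolar cycloaddition of a diazo compound to an alkyne. Which bonds have to be made? Two bonds form: C7-C6 and N4-C8. Which have to be broken? No bond breaks as drawn, but C7-N5 drops to a single bond and C6-C8 drops to a double bond. What does each molecule bring to those atoms? In the diazo compound, C7 carries an ethyl group and one hydrogen and is doubly bonded to N5; N5 has the positive formal charge, and the end atom N4 has the negative one. In the alkyne, C8 carries one hydrogen, and C6 carries a methylene group that links it to the oxazole ring, at the carbon between that ring's oxygen and nitrogen. And what do you get? The product is a ring of five atoms, running C7, N5, N4, C8, C6, with no formal charge on N5 or N4. C7 is a stereocentre, with its hydrogen, its ethyl group, N5 and C6 as four different neighbours. As its zero a barrier has the separated molecules; the barriers told here are electronic energies, all at B3LYP-D3(BJ)/def2-SVP; nothing was optimised in a solvent model: the gas-phase geometries are kept, and the energy in such a model is computed on them as they are. This step has a barrier of 10.6 kcal/mol in a conductor-like polarizable continuum model of acetonitrile and one of 10.1 kcal/mol in the SMD (solvation model based on density) continuum model of acetonitrile, a shift of -0.5 kcal/mol with the change of model. Taking the 520 counted steps of the class together, eight of ten shifts lie from -1.3 kcal/mol to -0.2 kcal/mol, around a median of -0.8 kcal/mol; this step, itself counted, lies within that span. With a further step of the class in view, its barrier in the conductor-like model of acetonitrile less 0.8 kcal/mol stands for the one in the SMD model of acetonitrile, plus or minus 0.6 kcal/mol, the span's greatest distance from the median; the margin speaks of the shift alone and leaves open whether either model is right; with 0.6 kcal/mol of margin on 0.8 kcal/mol, eight cases of ten share the sign of the shift, while its size runs from -1.3 kcal/mol to -0.2 kcal/mol. Carried out on this step, the rule gives 10.6 kcal/mol less 0.8 kcal/mol, that is 9.8 kcal/mol, beside 10.1 kcal/mol computed in the SMD model of acetonitrile, so that 0.3 kcal/mol lies between the two, inside the margin; had nothing been taken off, 0.5 kcal/mol would lie between the two.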